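Faced with `c1ccc([N+:3](=[CH2:9])[O-:4])cc1.O=C[CH:6]=[CH2:5]>>O=C[C@@H:6]1[O:4][N:3](c2ccccc2)[CH2:9][CH2:5]1`, the forecaster thought at once of the aldehyde group as a strong acceptor on the alkene. The step drawn here, read from left to right, is a 1,3-dipolar cycloaddition of a nitrone to an alkene. In this case partner A is `[CH2:9]=[N+:3]([O-:4])c1ccccc1`, which bears N3, O4 and C9, and partner B is `[CH2:5]=[CH:6]C=O`, which bears C5 and C6. The structures as drawn settle the connectivity. N3 carries the phenyl ring and is bonded to O4 and to C9, while C6 carries the formyl group and C5 is the methylene end of the alkene. Two bonds form, C9-C5 and O4-C6, and they close a five-membered ring in which N3 and O4 remain joined. C9-N3 drops to a single bond, and C5-C6 drops to a single bond as well.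

From these structures the forecaster reasoned that the empty orbital of the alkene would govern the step. It reasoned that this orbital should have its largest coefficient on C5. The forecaster mistook C9 for the more nucleophilic end of the dipole, which in a nitrone is the oxygen, and so argued that C9-C5 should run ahead of O4-C6. It expected a noticeably asynchronous saddle point, with C9-C5 fairly short and O4-C6 the longer of the two. The forecaster judged the height of the barrier from the activated alkene, and it thought the phenyl group on N3 would raise the barrier a little. The forecaster concluded that the clearly advanced C9-C5 bond would make the transition state central overall.

Turning from the structures to the calculation, the energies come first. Unless something else is named, barriers are counted from the separated molecules and given in electronic energy, in the gas phase, at ωB97M-V/def2-TZVP//B3LYP-D3(BJ)/def2-SVP. The transition state computed for this step is the endo one. Between the two ends of the path the calculation gives a -37.3 kcal/mol reaction energy at ωB97M-V/def2-TZVP//B3LYP-D3(BJ)/def2-SVP in the gas phase, in electronic energy, between the separate, relaxed molecules of the two sides. How high is the saddle point that separates them? The step has a 5.8 kcal/mol barrier at ωB97M-V/def2-TZVP//B3LYP-D3(BJ)/def2-SVP in the gas phase, in electronic energy, above the separated molecules. The blind forecast of 14.0 kcal/mol for the barrier in electronic energy above the separated molecules at ωB97M-V/def2-TZVP//B3LYP-D3(BJ)/def2-SVP in the gas phase lies 8.2 kcal/mol over the calculated value.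

What do the two partners contribute to this climb? The first item is the cost of bringing each partner into its shape at the saddle point. Here the electronic distortion energy of partner A at B3LYP-D3(BJ)/def2-SVP in the gas phase, 9.3 kcal/mol, is larger than that of partner B, 7.1 kcal/mol. Opposite this cost stands an electronic interaction energy of -18.5 kcal/mol between the two distorted partners at the transition state at B3LYP-D3(BJ)/def2-SVP in the gas phase. The frontier orbitals offer a further view of the pair. The calculation places the HOMO of partner A at -6.2 eV at B3LYP-D3(BJ)/def2-SVP and the LUMO of partner B at -2.1 eV at B3LYP-D3(BJ)/def2-SVP. The gap from the HOMO of partner A to the LUMO of partner B at B3LYP-D3(BJ)/def2-SVP, 4.1 eV, is smaller than the gap from the HOMO of partner B to the LUMO of partner A at B3LYP-D3(BJ)/def2-SVP, 5.6 eV.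

What does the saddle point look like in space? The carbon-carbon contact shows a C9-C5 distance of 2.08 Å at the transition state. The forecast of 2.18 Å for C9-C5 is 0.10 Å longer than the calculated value and counts as a hit. The carbon-oxygen contact shows an O4-C6 distance of 2.39 Å. The forecast of 2.42 Å for O4-C6 is 0.03 Å longer than the calculated value and counts as a hit. For comparison, the closed ring carries a C9-C5 distance of 1.54 Å at the product end of the path and an O4-C6 distance of 1.45 Å.

Lengths alone leave the bonding itself open. For that question, by bond order is meant the Wiberg bond order in the IAO basis, by charge the IAO charge, at B3LYP-D3(BJ)/def2-SVP. The optimised structure has C9-C5 with a bond order of 0.44 at the transition state and O4-C6 with a bond order of 0.20. Among the bonds already present in the reactants it has C9-N3 with a bond order of 1.32, C5-C6 with a bond order of 1.50 and N3-O4 with a bond order of 1.28. How far have the two new bonds come at this point? In terms of progress, C9-C5 has covered 43% of the way to its product bond order, and O4-C6 has covered 21% of the way to its product bond order. The two are related by a synchronicity of 0.64 at the transition state. The two forming bonds have made 32% of their change in bond order on average at the transition state. The blind forecast that the transition state would be central does not hold: the saddle point is early.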